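What does the step `COC(=O)[C:8](C)=[C:3]=O.C1C[CH:6]=[CH:5]1>>COC(=O)[C@:8]1(C)[C:3](=O)[C@H:5]2CC[C@@H:6]12` make and break, what stands at its reacting atoms, and where does the step lie in its class?

C8-C6 forms and C3-C5 forms, while C8-C3 drops to a single bond and C5-C6 drops to a single bond. As drawn, from left to right, this step is a [2+2] cycloaddition of a ketene with an alkene to a cyclobutanone. The left side holds two molecules. The ketene `COC(=O)[C:8](C)=[C:3]=O` has C3 double-bonded to its oxygen, and C8 bears a methyl group and a methyl ester group. The alkene `[CH:6]1=[CH:5]CC1` is cyclobutene, a four-membered ring in which the alkene carbons C5 and C6 each bear one hydrogen and two methylene groups complete the ring. The right side holds one molecule, `COC(=O)[C@:8]1(C)[C:3](=O)[C@H:5]2CC[C@H:6]21`. Its cyclobutanone ring runs through C8, C3, C5 and C6, with C3 as the ketone carbon. That ring is fused along C5-C6 to a second four-membered ring, which holds the two methylene groups. C8 has four carbon neighbours: the methyl carbon, the ester carbon, C3 and C6. The drawing marks C8, C5 and C6 as stereocentres.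

Both levels are run on one set of geometries, from B3LYP-D3(BJ)/def2-SVP; the energies are electronic, in the gas phase; reaction energies are differences between the separate, relaxed molecules of the two sides. From B3LYP/def2-SVP to B3LYP-D3(BJ)/def2-SVP this step's reaction energy goes from -18.0 kcal/mol to -26.0 kcal/mol, a shift of -8.0 kcal/mol. Among the 85 steps counted for this class, the same change of level shifts the reaction energy by -6.2 kcal/mol in the median, by -7.5 kcal/mol to -5.0 kcal/mol in eight of ten; this step, one of those counted, lies under that span. For a further step of this class, take 6.2 kcal/mol off the value at B3LYP/def2-SVP, and the result estimates its reaction energy at B3LYP-D3(BJ)/def2-SVP, usually to within 1.3 kcal/mol, that span's farthest reach from its median; that margin is on the change of level alone. On this step: -18.0 kcal/mol less 6.2 kcal/mol gives -24.2 kcal/mol; at B3LYP-D3(BJ)/def2-SVP the calculation gives -26.0 kcal/mol; 1.8 kcal/mol apart, outside the margin.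

How often such an estimate holds was counted on some computed cases of the class; for further cases it may hold less often.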